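`C/[N:8]=[CH:1]/[CH:3]=[N+:9]=[N-:5]>>C[n:8]1[cH:1][cH:3][n:9][n:5]1`

`C/[N:8]=[CH:1]/[C:3](C(F)(F)F)=[N+:9]=[N-:5]>>C[n:8]1[cH:1][c:3](C(F)(F)F)[n:9][n:5]1`

As drawn, from left to right, either reaction is a ring closure of an alpha-diazoimine to a 1,2,3-triazole.

Same in the hydrogen member and the trifluoromethyl member: an open chain of five heavy atoms, N8, C1, C3, N9, N5 in that order, with a methyl group on N8. N8 is the imine nitrogen, double-bonded to C1, and C1 carries one hydrogen. C1 is singly bonded to C3. C3 is the diazo carbon, double-bonded to N9, which has the formal positive charge; N9 is double-bonded to the terminal N5, which has the formal negative charge. The change is also the same in both: N8-N5 forms and joins the two ends of the chain. No bond breaks as drawn. N8-C1 and C3-N9 drop to single bonds, and C1-C3 rises to a double bond. The one group that differs stands on C3: a hydrogen atom in the hydrogen member, a trifluoromethyl group in the trifluoromethyl member. That puts it on one end of C1-C3, two bonds away from N8 and two from N5. The products are triazoles, five-membered rings of three nitrogens and two carbons. The hydrogen member's product has a hydrogen on each ring carbon; the trifluoromethyl member's has a hydrogen on C1 and the trifluoromethyl group on C3.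

A gap is called only where it is larger than 1.0 kcal/mol; both members' barriers are counted from the reactant at its lowest located minimum; the kind of energy and the medium stay the same throughout: electronic energy, in the gas phase; the geometries come from B3LYP-D3(BJ)/def2-SVP for both levels.

At M06-2X/def2-TZVP, the hydrogen member has a barrier of 12.2 kcal/mol and the trifluoromethyl member one of 10.7 kcal/mol, a gap of 1.5 kcal/mol with the trifluoromethyl member as the lower.

At ωB97M-V/def2-TZVP the barrier is 9.7 kcal/mol for the hydrogen member and 8.6 kcal/mol for the trifluoromethyl member: the trifluoromethyl member has the lower barrier, by 1.1 kcal/mol.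

Between M06-2X/def2-TZVP and ωB97M-V/def2-TZVP the two barriers move by -2.5 kcal/mol (the hydrogen member) and -2.1 kcal/mol (the trifluoromethyl member); the trifluoromethyl member's barrier less the hydrogen member's makes a gap of -1.5 kcal/mol before the change and of -1.1 kcal/mol after, a move of 0.4 kcal/mol.

Across 31 counted pairs of 31 reactions in this class, the same change of level moves a barrier by 2.5 kcal/mol in the median and a pair's gap by 0.5 kcal/mol, sizes without sign; eight of ten gaps move by 0.8 kcal/mol or less; counted over the 18 pairs whose gap is called at M06-2X/def2-TZVP: the same order at ωB97M-V/def2-TZVP in 14, the other order in none, too close to call in 4; this pair is one of those counted.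

When a further pair of the class is taken up, take the gap at M06-2X/def2-TZVP as the estimate of the gap at ωB97M-V/def2-TZVP, usually to within 0.8 kcal/mol; the barriers themselves move at least twice as far: 2.5 kcal/mol in the median against 0.5 kcal/mol; how true either level is lies outside these numbers.

This pair's own move of the gap, 0.4 kcal/mol, lies within the 0.8 kcal/mol that covers eight cases of ten; the order of the two holds, with the trifluoromethyl member the lower at M06-2X/def2-TZVP as at ωB97M-V/def2-TZVP.

How often such an estimate holds was counted on some computed cases of the class; for further cases it may hold less often.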